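How far along its path does the saddle point of this step lie, and does it stand with the rest of its class?

Let us begin with what the drawing offers, the groups on and beside the atoms that react. The step is drawn as `C1C[N+:3]([O-:6])=[CH:4]C1.[CH2:2]=[O:5]>>C1C[N:3]2[O:6][CH2:2][O:5][C@H:4]2C1`. The left side holds two molecules. One is the cyclic nitrone `[O-:6][N+:3]1=[CH:4]CCC1`. Its ring has five members: N3, C4 and three methylene carbons. N3 carries a formal positive charge and bears O6, which carries a formal negative charge. N3 is joined to C4 by a double bond, and its third neighbour is a ring methylene group. C4 bears one hydrogen, and its other neighbour is also a ring methylene group. So the ring methylene groups are the sole carbon groups on N3 and C4, and these neighbours carry hydrogens alone. The other molecule is formaldehyde `[CH2:2]=[O:5]`, with C2 double-bonded to O5. C2 bears two hydrogens, and O5 has no other neighbour, so this molecule brings no substituent at all.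

The step drawn here, read from left to right, is a 1,3-dipolar cycloaddition of a nitrone to a carbonyl group.

Now let us follow the atoms. O5 of formaldehyde meets C4 of the nitrone, and O6 of the nitrone meets C2 of formaldehyde. Two bonds form: C4-O5 is a new bond, and O6-C2 is a new bond. In the same step, C4-N3 drops to a single bond, and O5-C2 drops to a single bond. N3 and O6 stay bonded to each other throughout.

The product is `C1C[C@@H:4]2[O:5][CH2:2][O:6][N:3]2C1`, and it carries no formal charges. In it, N3, O6, C2, O5 and C4 make up a new five-membered ring, which shares the bond between N3 and C4 with the original ring. C2 is now a methylene carbon between two oxygens. C4 bears O5, N3, a hydrogen and a ring methylene group, and it is drawn as a stereocentre. N3 has O6, C4 and a ring methylene group around it.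

At the saddle point, the reacting atoms C4, O5, C2, O6 and N3 form a ring of five atoms.

A bond's progress is the share made of its change in Wiberg bond order from end to end of the path; the energies, electronic, in the gas phase, at B3LYP-D3(BJ)/def2-SVP, count from the complex of the two partners. 9.5 kcal/mol is the barrier, -10.5 kcal/mol the reaction energy. The saddle point has C4-O5 at 2.00 Å (bond order 0.34) and O6-C2 at 1.78 Å (bond order 0.55). 44%: so far, on the mean, the two forming bonds have come at the saddle point; over 31 steps of the class, computed alike, the median is 47%, and the middle eight tenths run from 44% to 49%: this step lies at the lower edge of that span, within a point of its end. Halved at the median of their reaction energies, -6.6 kcal/mol, these steps show a median of 46% at the saddle points of the more downhill half and of 47% in the other half: within a point of each other: in this class the two halves do not part; this step is of the more downhill half. Beside two other classes computed alike, from the most downhill on, each with its median reaction energy and the median of how far the bonds have come at its saddle points: a gas-phase four-centre addition of a single alcohol molecule across the two carbons of a ketene, 31 steps: -38.8 kcal/mol, 46%; a four-electron ring opening of a 2H-oxete, 224 steps: -27.5 kcal/mol, 48%; this step's class, 31 steps: -6.6 kcal/mol, 47%. On a next step of this step's class allow for 3 points to either side of the class's median: eight of ten or more of its steps lie within that.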